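The forecaster pictured this step at first sight as a shift of the diazenyl group across a three-atom unit. That much anyone can read off the drawing. The reactant is `[H]/N=[N:6]\[NH:4][C:9](N)=[O:8]` and the product is `[H]/N=[N:6]\[O:8]/[C:9](N)=[N:4]\[H]`. N6 is bonded to N4 in the reactant. In the product N6 sits on O8. N4 and O8 both hang on C9, which also carries an amino group. On the drawings, N6-N4 breaks and O8-N6 forms. C9-N4 rises to a double bond and C9-O8 drops to a single bond. The reacting atoms N6, N4, C9 and O8 form a ring of four atoms at the transition state.

Now the reasoning toward the guesses, kept short for my own later reading. The forecaster reasoned that a shift through so small a ring should give poor overlap at the migrating atom. It reasoned that the lone pairs on the diazene nitrogen would help only a little. The forecaster thought the amino group on C9 would keep O8 nucleophilic, and it thought the nitrogen-nitrogen single bond would be weak enough to let go. The forecaster argued that a nitrogen-nitrogen bond would be swapped for a weaker nitrogen-oxygen bond, so it expected a product above the reactant in energy. On top of that, the urea unit was expected to be the better arrangement compared with the isourea. The forecaster concluded that the barrier should be high.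

For the geometry, the forecaster reasoned from the less stable product that the transition state should sit toward the product side. It expected the breaking bond to be stretched beyond a normal single bond. It expected the forming bond to be already fairly short, and it guessed the forming bond to be the shorter of the two. The guessed position of the transition state was late.

On to the calculation, geometry to begin with. For reference, the optimised reactant has an N6-N4 distance of 1.34 Å at the reactant end of the path. At the saddle point the same pair of atoms shows an N6-N4 distance of 2.31 Å at the transition state. On this breaking bond, the forecast of 1.98 Å for N6-N4 came out 0.33 Å too short. The other contact of N6 is with the oxygen, and the optimised structure has an O8-N6 distance of 2.04 Å. The forecast of 1.85 Å for O8-N6 came out 0.19 Å too short. Once the bond is made, the path ends with an O8-N6 distance of 1.41 Å at the product end of the path. The saddle point is characterised by a single imaginary frequency of 543i cm-1.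

The next question is how far each bond has come. A note on definitions: by bond order is meant the Wiberg bond order in the IAO basis, by charge the IAO charge, at B3LYP-D3(BJ)/def2-SVP. The two bonds at N6 come out as N6-N4 with a bond order of 0.29 at the transition state and O8-N6 with a bond order of 0.32. As progress, N6-N4 stands at 76% of its change in bond order, while O8-N6 stands at 32% of its change in bond order. The two bonds at C9 are C9-N4 with a bond order of 1.33 and C9-O8 with a bond order of 1.33. For the average, the two forming and breaking bonds have made 54% of their change in bond order on average. Where the saddle point lies along the path: the blind forecast that the transition state would be late does not hold: the transition state is central.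

A look at the charges on the nitrogen that is left. The calculation finds N4 with a charge of -0.24 e at the reactant end of the path and then N4 with a charge of -0.59 e at the transition state.

Finally the energies. Convention for my notes: energies are given in electronic energy at ωB97M-V/def2-TZVP//B3LYP-D3(BJ)/def2-SVP in the gas phase, unless something else is named, and a barrier is counted from the minimum at the reactant end of the path. Between the two ends the computed path has a reaction energy in electronic energy between the minima at the two ends of the path at ωB97M-V/def2-TZVP//B3LYP-D3(BJ)/def2-SVP in the gas phase that comes to 19.7 kcal/mol. The climb to the saddle point comes out as a barrier of 56.6 kcal/mol in electronic energy above the minimum at the reactant end of the path at ωB97M-V/def2-TZVP//B3LYP-D3(BJ)/def2-SVP in the gas phase. Against that number, the blind forecast of 50.0 kcal/mol for the barrier in electronic energy above the minimum at the reactant end of the path at ωB97M-V/def2-TZVP//B3LYP-D3(BJ)/def2-SVP in the gas phase came out 6.6 kcal/mol too low.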